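In `C[Si](C)(C)[C:1]1=[CH:5][CH2:9][C:6](=[O:7])[C@H:3]1C>>C[Si](C)(C)/[C:1](=[CH:3]/C)[CH:5]=[CH2:9].[C-:6]#[O+:7]`, the bonds that have to break are C3-C6 and C9-C6, and the new double bonds on the product side lie between atoms that are neighbours on the left: C3-C1 and C5-C9.

As drawn, from left to right, this step is a cheletropic loss of carbon monoxide from a cyclic ketone to a diene.

The reactant is a ketone with a five-membered ring. Within that ring, C6 carries the carbonyl oxygen O7 and has C3 and C9 as its two carbon neighbours. C9 is a methylene carbon joined to C5, which bears one hydrogen and stands in a double bond to C1. C1 carries the trimethylsilyl group and is bonded to C3, a stereocentre with one hydrogen and a methyl group. Two molecules stand on the product side. One is an open-chain diene with the carbon sequence C3, C1, C5, C9: C3-C1 rises to a double bond, C5-C9 rises to a double bond, and C1-C5 drops to a single bond. C9 is its methylene end, and the methyl group on C3 is drawn trans to the trimethylsilyl group across C3-C1. The other is carbon monoxide, made up of C6 and O7: C6-O7 is double in the ketone and triple in the product, with a formal negative charge on C6 and a formal positive charge on O7.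

The comparison is of electronic energies in the gas phase; by reaction energy is meant the difference between the separate, relaxed molecules of the two sides; one set of geometries, optimised at B3LYP-D3(BJ)/def2-SVP, serves both levels. This step's reaction energy is 32.7 kcal/mol at B3LYP-D3(BJ)/def2-SVP and 27.6 kcal/mol at ωB97M-V/def2-TZVP; the shift is -5.1 kcal/mol. Over 454 counted steps of this class, the same change of level shifts the reaction energy by -4.6 kcal/mol in the median, by -6.5 kcal/mol to -3.4 kcal/mol in eight of ten; this step is among those counted and lies inside that span. For a further step of this class, the class's rule gives that step's reaction energy at ωB97M-V/def2-TZVP as the one at B3LYP-D3(BJ)/def2-SVP less 4.6 kcal/mol; 1.9 kcal/mol is the margin, as far as that span reaches from the median; the margin tells how well the one level can stand in for the other in this class, not how accurate either is. On this step: 32.7 kcal/mol less 4.6 kcal/mol gives 28.1 kcal/mol, against 27.6 kcal/mol at ωB97M-V/def2-TZVP; the difference, 0.5 kcal/mol, is inside the margin.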